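Put the two starting materials side by side, as you would on a plan for a synthesis: `N#Cc1ccc([C:8]2=[C:3](C(F)(F)F)[CH2:6][O:1][C:7](=O)[CH2:4]2)cc1` and `O=[C:7]1[CH2:4][C:8](Br)=[C:3](C(F)(F)F)[CH2:6][O:1]1`. Both are six-membered rings with an ester link built into them and one double bond in the ring. Walking round, O1 is joined to the carbonyl carbon C7, then come C4, C8, C3 and C6, and C6 closes back onto O1. C3 carries the trifluoromethyl group in both compounds. The one change sits on C8: a 4-cyanophenyl group in one member, a bromine atom in the other.

The drawn products say what has to happen. C4-C7 and C6-O1 break, carbon dioxide leaves, and the diene `[CH2:4]=[C:8]([C:3](=[CH2:6])C(F)(F)F)c1ccc(C#N)cc1` or `[CH2:4]=[C:8](Br)[C:3](=[CH2:6])C(F)(F)F` stays behind. C8-C3 drops to a single bond, while C4-C8, C3-C6 and O1-C7 each rise to a double bond. The varied group therefore stands on an atom that keeps all its neighbours, joined to C4, the carbon that loses C4-C7.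

The forecaster pictured the four carbons C4, C8, C3 and C6 as a delocalized, electron-deficient and partly unpaired unit at the transition state. The forecaster reasoned that the group on C8 would tell the members apart by how well it stabilized that unit. The forecaster thought an aryl ring would stabilize radical and cationic character at C8 through its pi cloud, even with a cyano group on it. A bromine atom should do this poorly, its weak lone-pair donation offset by its inductive pull. The aryl ring would already be conjugated in the reactant, but the forecaster expected the transition state to gain more from it. The forecaster expected the 4-cyanophenyl member to have the lower barrier, and it guessed a figure for the gap.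

Barriers are counted from the reactant at its lowest located minimum; unless something else is named they are given in electronic energy, in the gas phase, at ωB97M-V/def2-TZVP//B3LYP-D3(BJ)/def2-SVP. The blind forecast that the 4-cyanophenyl member would have the lower barrier holds: the barrier in electronic energy above the reactant at its lowest located minimum at ωB97M-V/def2-TZVP//B3LYP-D3(BJ)/def2-SVP in the gas phase for the bromo member, 45.3 kcal/mol, is higher than that for the 4-cyanophenyl member, 44.2 kcal/mol. Concerning the size of the gap, the blind forecast of 2.0 kcal/mol for the gap by which the 4-cyanophenyl member would lie below the other, both barriers taken in electronic energy above the reactant at its lowest located minimum at ωB97M-V/def2-TZVP//B3LYP-D3(BJ)/def2-SVP in the gas phase, came out 0.9 kcal/mol too large, which counts as a hit. Put as a plain difference between the pair, the barrier in electronic energy above the reactant at its lowest located minimum at ωB97M-V/def2-TZVP//B3LYP-D3(BJ)/def2-SVP in the gas phase of the bromo member lies 1.1 kcal/mol above that of the 4-cyanophenyl member.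

Now the two transition states. The bonds to look at are C4-C7, on the carbon joined to C8, and C6-O1, on the carbon joined to C3. Charges are IAO charges and bond orders are Wiberg bond orders in the IAO basis, at B3LYP-D3(BJ)/def2-SVP. The transition state is central in both members. Taking the two breaking bonds in the aryl compound, at the transition state of the 4-cyanophenyl member, C6-O1 is further along than C4-C7. Turning to the bromide, at the transition state of the bromo member, C4-C7 is less advanced than C6-O1. Across the pair, the two members are about the same in the mean share of their change in bond order that the two breaking bonds have made, the charge on C4, the charge on C6, the charge on O1, the charge on C7 and the synchronicity, all at the transition state.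

The step ends with the diene and carbon dioxide apart, and the reaction energy in electronic energy between the separate, relaxed molecules of the two sides at ωB97M-V/def2-TZVP//B3LYP-D3(BJ)/def2-SVP in the gas phase for the bromo member, -0.8 kcal/mol, is lower than that for the 4-cyanophenyl member, 0.4 kcal/mol. The barriers can also be read at the level that supplied the geometries, where the barrier in electronic energy above the reactant at its lowest located minimum at B3LYP-D3(BJ)/def2-SVP in the gas phase for the 4-cyanophenyl member, 38.4 kcal/mol, is lower than that for the bromo member, 40.3 kcal/mol.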